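Before any number, what does the drawing itself fix? The reaction is `CCOC(=O)[C:5]#[N+:9][O-:3].CN(C)[C:1]#[N:6]>>CCOC(=O)[c:5]1[n:9][o:3][c:1](N(C)C)[n:6]1`. In the first molecule C5 carries the ester group and is triply bonded to N9, which holds a formal positive charge and is bonded to O3, with its formal negative charge. In the second molecule C1 carries the dimethylamino group and is triply bonded to N6. Two bonds form, C5-N6 and O3-C1, and the atoms C5, N9, O3, C1 and N6 close into a ring. C5-N9 and N6-C1, triple on the left, stand as ring bonds on the right. As drawn, from left to right, this step is a 1,3-dipolar cycloaddition of a nitrile oxide to a cyano group.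

How high is the climb to the saddle point? And what exactly would such a figure refer to: which energy, counted from where, by which method? Every figure needs its terms, and here they are: the setting, unless another is named: electronic energy, ωB97M-V/def2-TZVP//B3LYP-D3(BJ)/def2-SVP, the gas phase, with a barrier measured from the separated molecules. On those terms the step faces a barrier that comes to 12.8 kcal/mol above the separated molecules, in electronic energy at ωB97M-V/def2-TZVP//B3LYP-D3(BJ)/def2-SVP in the gas phase.

Is that the whole answer? Zero-point energy is the vibrational energy that a molecule keeps even at absolute zero. With that term included, the calculation arrives at a barrier that comes to 13.1 kcal/mol above the separated molecules, in electronic energy with zero-point energy at ωB97M-V/def2-TZVP//B3LYP-D3(BJ)/def2-SVP in the gas phase. As a cross-check, at B3LYP-D3(BJ)/def2-SVP in the gas phase, electronic energy with zero-point energy in place of electronic energy moves the barrier, counted from the separated molecules, by 0.3 kcal/mol: the two values count as about the same. What about enthalpy? The step then shows a barrier that comes to 12.9 kcal/mol above the separated molecules, in enthalpy at ωB97M-V/def2-TZVP//B3LYP-D3(BJ)/def2-SVP in the gas phase. And free energy? Here the computed figure becomes a barrier that comes to 24.7 kcal/mol above the separated molecules, in free energy (harmonic, 1 atm) at ωB97M-V/def2-TZVP//B3LYP-D3(BJ)/def2-SVP in the gas phase. On the geometry's own level, at B3LYP-D3(BJ)/def2-SVP in the gas phase, free energy (harmonic, 1 atm) in place of electronic energy raises the barrier, counted from the separated molecules, by 11.9 kcal/mol.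

A sceptic now has to ask how the low modes were handled. A different treatment of them yields a barrier that comes to 26.0 kcal/mol above the separated molecules, in free energy (low modes after Grimme, 1 atm) at ωB97M-V/def2-TZVP//B3LYP-D3(BJ)/def2-SVP in the gas phase. The standard state still needs checking too. One result of changing it is a barrier that comes to 22.8 kcal/mol above the separated molecules, in free energy (harmonic, 1 M) at ωB97M-V/def2-TZVP//B3LYP-D3(BJ)/def2-SVP in the gas phase. The other is a barrier that comes to 24.1 kcal/mol above the separated molecules, in free energy (low modes after Grimme, 1 M) at ωB97M-V/def2-TZVP//B3LYP-D3(BJ)/def2-SVP in the gas phase.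

The remaining question concerns the method. Level after level on the same structures (the saddle point and the minima on both sides, from B3LYP-D3(BJ)/def2-SVP), the barrier in electronic energy above the separated molecules in the gas phase reads 8.4 kcal/mol at B3LYP-D3(BJ)/def2-SVP, 11.5 kcal/mol at B3LYP-D3(BJ)/def2-TZVP, 8.8 kcal/mol at PBE0-D3(BJ)/def2-SVP, 11.9 kcal/mol at ωB97X-D/def2-SVP and 12.8 kcal/mol at ωB97M-V/def2-TZVP. How large is each move away from the geometry's own level? Taking the moves one at a time, from B3LYP-D3(BJ)/def2-SVP to B3LYP-D3(BJ)/def2-TZVP//B3LYP-D3(BJ)/def2-SVP the barrier, counted from the separated molecules, rises by 3.1 kcal/mol; both barriers are in electronic energy in the gas phase. Next, from B3LYP-D3(BJ)/def2-SVP to PBE0-D3(BJ)/def2-SVP//B3LYP-D3(BJ)/def2-SVP the barrier, counted from the separated molecules, moves by 0.4 kcal/mol: the two values count as about the same; both barriers are in electronic energy in the gas phase. Then, from B3LYP-D3(BJ)/def2-SVP to ωB97X-D/def2-SVP//B3LYP-D3(BJ)/def2-SVP the barrier, counted from the separated molecules, rises by 3.5 kcal/mol; both barriers are in electronic energy in the gas phase.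

Where does the step lead, once the ring has closed? The path shows a -54.7 kcal/mol reaction energy between the minima at the two ends of the path, in electronic energy at B3LYP-D3(BJ)/def2-SVP in the gas phase. The calculation also finds a -62.1 kcal/mol reaction energy between the minima at the two ends of the path, in electronic energy at ωB97M-V/def2-TZVP//B3LYP-D3(BJ)/def2-SVP in the gas phase.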